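The forecaster thought first of an alkyl shift, with the ethyl carbon expected to leave one terminus of a three-atom array for the other. What can anyone read off the structures without a guess? The reactant is `[H]/[C-:4]=C(\O)[N+:8](=C)[CH2:2]C`, with a formal negative charge on C4 and a formal positive charge on N8, and one carbon bearing the hydroxyl group between them. The product is `C=[N:8]/C(O)=[CH:4]\[CH2:2]C`, drawn with no formal charges. Between the two pictures C2-N8 breaks. The bond C2-C4 forms. The reacting atoms make a ring of four atoms at the transition state.

What would have to be known to place the saddle point? The forecaster reasoned that a saturated migrating carbon has a single bonding lobe to offer and would have to bridge two termini held apart by a third atom. It reasoned that the transition state should therefore show the migrating carbon roughly equidistant from both termini, with both partial bonds expected to be stretched. The forecaster argued that loss of the charge separation should make the product the stabler side, and it thought that this would pull the geometry somewhat toward the reactant. The forecaster judged that the need to bridge would keep both distances alike, so it guessed a central transition state. For the height, the forecaster assumed that the hydroxyl group would ease the bridging by spreading negative charge to both termini, a mistaken premise, since that group is a π donor to C4 but not to N8. It thought that the methyl group on the migrating carbon should lend some support to a partly positive centre, so that the barrier would come out a shade below what it would otherwise be.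

How long are the two partial bonds, then? The calculation gives C2-N8 at 2.09 Å and C2-C4 at 2.44 Å at the transition state. Lengths alone do not say how far a bond has changed, and a definition is needed here: by bond order is meant the Wiberg bond order in the IAO basis, by charge the IAO charge, at B3LYP-D3(BJ)/def2-SVP on the data set's geometries. With that in hand, the saddle point shows a bond order of 0.38 for C2-N8 at the transition state and a bond order of 0.41 for C2-C4. On how far each has come: C2-N8 has made 59% of its change in bond order, and C2-C4 has made 37% of its change in bond order. On the two changing bonds: at the transition state, C2-C4 is less advanced than C2-N8. For the pair as a whole, on average the two forming and breaking bonds stand at 48% of their change in bond order at the transition state. Where does the charge sit? The calculation puts a charge of -0.42 e on C4, a charge of -0.09 e on C2 and a charge of -0.13 e on N8.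

How high is the saddle point, and by what convention is that counted? A word on convention: unless something else is named, an energy here is an electronic energy at B3LYP-D3/TZVP in the gas phase, and a barrier is counted from the reactant as the data set optimised it on its own. The RGD1 data set reports no path followed from this saddle point at a DFT level; it assigned the saddle point to this reaction with a trained classifier; the energies, at B3LYP-D3/TZVP, are the set's own, and the bond orders and charges are ours, at B3LYP-D3(BJ)/def2-SVP on the set's geometries. The data set lists this step in the opposite direction: the side told here as the reactant is the one that it lists as the product, and the barrier told here is counted from the data set's own energies of the saddle point and of that side. The calculation gives a 44.0 kcal/mol barrier in electronic energy at B3LYP-D3/TZVP in the gas phase (above the reactant as the data set optimised it on its own). What does the loss of the formal charges amount to in energy? The calculation gives a reaction energy in electronic energy at B3LYP-D3/TZVP in the gas phase (between the molecules of the two sides, each as the data set optimised it on its own) that comes to -62.7 kcal/mol. For the way back it gives a reverse barrier of 106.8 kcal/mol in electronic energy at B3LYP-D3/TZVP in the gas phase (above the product as the data set optimised it on its own).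

Now the verdicts, one item at a time. On the breaking bond: the blind forecast of 2.10 Å for C2-N8 at the transition state was 0.01 Å too long, which counts as a hit. On the forming bond: the forecast of 2.20 Å for C2-C4 was 0.24 Å too short. On the place of the saddle point: the blind forecast that the transition state would be central holds: the saddle point is central. On the height: the blind forecast of 34.0 kcal/mol for the barrier in electronic energy at B3LYP-D3/TZVP in the gas phase (above the reactant as the data set optimised it on its own) was 10.0 kcal/mol too low.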